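What can be read off the drawings before any number is asked for? The alkene `[CH2:7]=[C:10](C)C(C)C` has a double bond between C10 and C7. C10 bears a methyl group and an isopropyl group, while C7 is a bare methylene end. The peracid `C[C:2](=[O:6])[O:4][OH:5]` carries an acetyl group: the carbonyl carbon C2 is double-bonded to O6 and single-bonded to O4, O4 is joined to O5, and O5 holds H5. In the products, O5 sits in the three-membered ring of `CC(C)[C@@:10]1(C)[CH2:7][O:5]1`, and the former H5 sits on O6 of `C[C:2](=[O:4])[OH:6]`. So C7-O5 forms and C10-O5 forms, H5-O6 forms, O5-H5 breaks and O5-O4 breaks.

What would one expect from these drawings alone? The forecaster pictured a single passage in which the oxygen is handed over, the proton migrates and the oxygen-oxygen bond gives way, so it expected a path without an intermediate or a second stage. The forecaster reasoned that the two alkyl groups on C10 should make the alkene a better nucleophile, and it thought the acetyl group should make the peracid a good electrophile, so the barrier should not be large. The forecaster argued that the alkyl groups on C10 would support partial positive charge there and would push the incoming oxygen toward C7, so that C7-O5 should change before C10-O5. The forecaster reasoned that a weak bond would be traded for several strong ones, so the transition state should come early.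

To test any of this, two conventions have to be known. On the energies: barriers are counted from the complex of the two partners; unless something else is named they are given in electronic energy, in the gas phase, at B3LYP-D3(BJ)/def2-SVP. On the measure of bonding: the bond orders are of Wiberg's kind, in the IAO basis.

Where do the five changing bonds stand on the way up, and what does that cost? In the calculation, at 26% of the stretch of the path in which the bonds change the electronic energy at B3LYP-D3(BJ)/def2-SVP in the gas phase is 16.0 kcal/mol above the complex of the two partners, with C7-O5 at 2.16 Å (bond order 0.22), C10-O5 at 2.27 Å (0.16), H5-O6 at 1.66 Å (0.13), O5-H5 at 1.00 Å (0.73), O5-O4 at 1.73 Å (0.65).

How high is the top, then? The path passes over a barrier in electronic energy above the complex of the two partners at B3LYP-D3(BJ)/def2-SVP in the gas phase that comes to 17.0 kcal/mol. How firm is that figure? A second level on the same geometry yields a barrier in electronic energy above the complex of the two partners at ωB97M-V/def2-TZVP//B3LYP-D3(BJ)/def2-SVP in the gas phase that comes to 25.9 kcal/mol. On the height: the blind forecast of 15.0 kcal/mol for the barrier in electronic energy above the complex of the two partners at B3LYP-D3(BJ)/def2-SVP in the gas phase was 2.0 kcal/mol too low, which counts as a hit.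

And where along the stretch does the top lie? The transition state comes at 37% of the stretch of the path in which the bonds change. The blind forecast that the transition state would be early holds: judged by how far the bond changes have come, the transition state is early.

Beyond the top, the things to look at are the proton H5 between its two oxygens and the separation of O5 from O4. On the far side of the top, at 74% of the stretch of the path in which the bonds change the electronic energy at B3LYP-D3(BJ)/def2-SVP in the gas phase is 2.2 kcal/mol above the complex of the two partners, with C7-O5 at 1.65 Å (bond order 0.77), C10-O5 at 1.87 Å (0.55), H5-O6 at 1.48 Å (0.29), O5-H5 at 1.11 Å (0.57), O5-O4 at 2.18 Å (0.12).

Do the bonds change as one group or in sequence? For the oxygen-oxygen bond and the proton, along the path O5-H5 lags behind O5-O4. The proton's two bonds can be asked about as a pair: along the path H5-O6 and O5-H5 change together. Concerning the two carbon-oxygen bonds, the blind forecast that C7-O5 would change before C10-O5 along the path has the numbers leaning its way: they put C7-O5 ahead, though not by enough on every measure for a firm call.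

What remains is the shape of the whole passage: the forecast that the path would run in one stage holds: the path runs in one stage.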